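How high is the barrier of this step, and how far have its bonds changed at the transition state?

Begin with what the forecaster could see, and what not. It had the structures, the bonds that change, the level and the medium. It had no number of the calculation. Here is the reaction as it was drawn: `o1c2c(c(OC)cc1=O)CO[C@@H:2]([C@H:7]2[O:5][C:4](C)=[O:3])CCC>>C([C:2]1=[CH:7]c2oc(cc(OC)c2CO1)=O)CC.[OH:3][C:4](=[O:5])C`. In kind, the step is a loss of acetic acid from an acetate.

Read the drawing with me. C2 bears the propyl chain, a ring oxygen and H2. C7 is bonded to C2 and bears the acetate through O5. Between the two sides, O3-H2 forms, C7-O5 breaks and C2-H2 breaks. C2-C7 turns into a double bond. O5-C4 becomes double, and C4-O3 becomes single.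

Now the forecaster's reasoning. The forecaster pictured O3 reaching over to take H2 in one concerted act. The forecaster assumed that C7-O5 would stretch well ahead of the hydrogen transfer. It reasoned that C7 would become partly cationic and that the acetate would become partly anionic. The forecaster argued that in the gas phase the molecule itself would pay for that separation of charge. It expected some conjugative help for C7 from the neighbouring ring. The forecaster thought that ring electron-poor and the methoxy group only a mild donor. The ring oxygen on C2 should withdraw from C7 and offset part of the benefit. The forecaster also reasoned that the same oxygen would make C2-H2 easier to lose. The conjugated enol ether product should help as well. The forecaster concluded that conjugation and the activated hydrogen would bring the barrier down. It expected C7-O5 to be substantially broken at the transition state. It expected C2-H2 to be stretched, with the proton roughly central between C2 and O3.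

Now to the calculation. Both energies and geometries were obtained with the neural network potential OrbMol v2. The potential was trained to match ωB97M-V/def2-TZVPD. Electronic energies were corrected by a small network trained on related steps at the potential's target DFT level. Counting starts at the reactant-side minimum, with gas-phase electronic energy.

On balance this step has a reaction energy that comes to 0.3 kcal/mol, from the first minimum to the last, where the products remain together as one complex. Its climb comes out as a 53.7 kcal/mol barrier. The blind guess of 40.0 kcal/mol for the barrier was 13.7 kcal/mol too low. A single starting conformer lies behind the barrier.

On to the bonds themselves. Bond orders are Wiberg values, computed with GFN2-xTB. Take the link to the acetate and compare C7-O5 at 1.43 Å at the reactant end with a C7-O5 length of 2.09 Å at the transition state. The guess of 2.20 Å for C7-O5 turned out 0.11 Å too long.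

The same picture carries a bond order of 0.25 for C7-O5 and a bond order of 0.28 for O3-H2. Around the acetate carbon there stand a bond order of 1.43 for C4-O3 and a bond order of 1.48 for O5-C4. Between the two ring carbons, the calculation returns a bond order of 1.28 for C2-C7.

For the new bond to hydrogen, set O3-H2 at 1.43 Å at the transition state beside an O3-H2 distance of 0.98 Å at the product end of the path.

That leaves H2 and its carbon. Here the optimised saddle point has a bond order of 0.50 for C2-H2 in the transition structure. In lengths, the calculation places C2-H2 at 1.10 Å at the reactant end beside C2-H2 of length 1.26 Å at the saddle point. The forecast of 1.30 Å for C2-H2 ended up 0.04 Å too long. Zero-point energy is not part of the electronic energies, while a hydrogen moves in this step.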